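`C[CH:7]1OC(N)[C:9]1=O.[NH3:3]`

What changes, bond by bond, when ammonia is set against this ring ketone in the two computed steps, and how high do the saddle points lie?

Let us take the bonds of the opening step and see what they leave behind: in step 1 C7-Ha and C9-N3 form and N3-Ha and C7-C9 break. The two reactants are `C[CH:7]1OC(N)[C:9]1=[O:4]` and ammonia, `[NH3:3]`. Read the ketone with care. It is a four-membered ring made of one oxygen and three carbons. One ring carbon, C7, carries a methyl group and sits next to the ring oxygen. On the other side of that oxygen comes a carbon with an amino group. The ring is closed by C9, the carbonyl carbon, which is double-bonded to O4. C7 and C9 are ring neighbours. Ammonia brings N3 and, on it, Ha. With the labels written in, the step is `C[CH:7]1OC(N)[C:9]1=O.[NH3:3]>>C[CH2:7]OC(N)[C:9](=O)[NH2:3]`.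

The product is one molecule, `C[CH2:7]OC(N)[C:9]([NH2:3])=[O:4]`. What can be read off it? The ring has opened into a chain. C7 has Ha in place of its bond to C9. It is now a methylene carbon between the methyl group and the ether oxygen. C9 keeps its double bond to O4 and bears N3 with two hydrogens. C9, O4 and N3 make up an amide group.

At the saddle point the reacting atoms C7, Ha, N3 and C9 form a ring of four atoms. How long are its four sides? The optimised structure has lengths of 1.69 Å for C7-Ha and 1.56 Å for C9-N3 and 1.15 Å for N3-Ha and 2.23 Å for C7-C9 at the saddle point of step 1. To ask how much bonding each side holds, a definition is needed: by bond order is meant the Wiberg bond order in the IAO basis, by charge the IAO charge, at B3LYP-D3(BJ)/def2-SVP on the data set's geometries. Of the two bonds that form, the calculation finds a bond order of 0.79 for C9-N3 at the saddle point of step 1 and a bond order of 0.24 for C7-Ha. The two that break show a bond order of 0.58 for N3-Ha and a bond order of 0.26 for C7-C9. Where does the charge sit in this ring? The two carbons come out as C7 with a charge of -0.24 e and C9 with a charge of 0.40 e. Beside them are N3 with a charge of -0.45 e and Ha with a charge of 0.28 e.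

The methylene carbon C7 of the amide has two hydrogens. Which of them bears the label Ha into the next step?

An atom keeps its label through the whole chain. Among like atoms of a molecule, which one carries a label on is our convention, no finding.

Now the second step: in step 2 C7-C9 and O4-Ha form and C7-Ha breaks. With labels it is `C[CH2:7]OC(N)[C:9](N)=[O:4]>>C[CH:7]1OC(N)[C:9]1(N)[OH:4]`. Its reactant is the open chain we have just read. There C7 and C9 have the ether oxygen and the amino-bearing carbon between them, and Ha sits on C7. The product, `C[CH:7]1OC(N)[C:9]1([NH2:3])[OH:4]`, is a ring of four atoms, an oxygen and three carbons. C7-C9 is the new bond that closes it. In the product Ha sits on O4, and the neighbours of C7 are one hydrogen, the methyl group, the ring oxygen and C9. C9-O4 drops to a single bond. The carbonyl group of the amide has become a hydroxyl group, and C9 bears this hydroxyl group and the amino group of N3 side by side.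

At the saddle point of the second step the reacting atoms C7, C9, O4 and Ha form a ring of four atoms. How long are the changing bonds there? The computed geometry shows lengths of 2.53 Å for C7-C9 and 1.02 Å for O4-Ha and 1.87 Å for C7-Ha at the saddle point of step 2. For the two bonds that form, the bond orders are a bond order of 0.22 for C7-C9 and a bond order of 0.65 for O4-Ha. The bond that breaks has a bond order of 0.16 for C7-Ha, and the carbonyl bond has a bond order of 1.21 for C9-O4. As for charge, this ring holds C7 with a charge of -0.31 e and Ha with a charge of 0.35 e. The other two atoms are O4 with a charge of -0.46 e and C9 with a charge of 0.39 e.

What do the labels say of the chain as a whole?

From the first structure to the last, by the labels: C9-N3 and O4-Ha are there at the end and were not at the start; N3-Ha was there at the start and is not at the end; C7-Ha forms and breaks again on the way; C7-C9 breaks and forms again on the way.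

Now to the energies, beginning with what kind they are, whose they are, how the two steps were joined, and the whole set of heights.

The energies are electronic energies, without zero-point or thermal corrections; the level is B3LYP-D3/TZVP, the medium the gas phase; a barrier counts from the side before its step, each molecule optimised on its own. From the RGD1 data set come the energies, at B3LYP-D3/TZVP; from us the bond orders and charges, at B3LYP-D3(BJ)/def2-SVP on its geometries; the set tied each saddle point to its reaction by a trained classifier and reports no path followed from any of them at a DFT level. Each step is an entry of its own in the data set; we have joined them: one entry's product is the next entry's reactant, and its energies in the two entries agree within 0.05 kcal/mol. Whether a molecule would take this road, the numbers do not say. Step by step, in kcal/mol from the starting molecules, a minus sign for below: barrier 47.7, saddle point 47.7, product -37.6; barrier 79.8, saddle point 42.2, product -7.6.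

Next comes what that profile holds on the barriers and on the heights of its points. On the barriers: step 2 has the largest barrier, 79.8 kcal/mol, which is also the largest rise to any later saddle point: judged by electronic energy, it is the slowest step of this chain. The highest point of this chain, the saddle point of step 1, does not belong to its slowest step: the largest barrier is step 2's. For the second step: the product of step 1 lies 37.6 kcal/mol below the starting molecules; step 2's barrier is 79.8 kcal/mol; so its saddle point lies 42.2 kcal/mol above the starting molecules. As for the last structure, this chain ends 7.6 kcal/mol below the starting molecules. As for the top, no point of this chain lies higher than the saddle point of step 1, 47.7 kcal/mol above the starting molecules.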